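The groups at the reacting atoms can be read directly from the reaction as drawn: `[CH:8]#[N+:5][CH2-:6].CC(=O)O[CH:7]=[C:4](C)C>>CC(=O)O[C@H:7]1[CH:8]=[N:5][CH2:6][C:4]1(C)C`. As drawn, from left to right, this step is a 1,3-dipolar cycloaddition of a nitrile ylide to an alkene.

The nitrile ylide `[CH:8]#[N+:5][CH2-:6]` is a chain of three heavy atoms, C8, N5 and C6, and it carries hydrogen as its sole substituent. C8 bears one hydrogen and is joined to N5 by a triple bond. N5 bears the formal positive charge. C6, a methylene end, bears two hydrogens and the formal negative charge, and a single bond joins it to N5.

The alkene `CC(=O)O[CH:7]=[C:4](C)C` has a double bond between C7 and C4, and its two ends carry different groups. C7 bears one hydrogen and the oxygen of an acetate group. C4 bears two methyl groups and has no hydrogen.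

The labels pair the atoms: C8 with C7, and C6 with C4. The ylide end with one hydrogen therefore meets the alkene carbon that bears oxygen, and the methylene end meets the carbon that bears the two methyl groups. C8-C7 forms, C6-C4 forms, and C7-C4 drops to a single bond.

The product `CC(=O)O[C@H:7]1[CH:8]=[N:5][CH2:6][C:4]1(C)C` holds every atom of both partners and has a new five-membered ring of four carbons and one nitrogen. In it, C7 is a stereocentre drawn with a defined configuration and still bears its hydrogen and acetate group, C4 is a quaternary carbon, and C8 is joined to N5 by a double bond. The formal charges of the ylide are absent from this structure.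

Geometries from B3LYP-D3(BJ)/def2-SVP; on them electronic energies in the gas phase, barriers from the separated molecules. 8.8 kcal/mol at B3LYP-D3(BJ)/def2-SVP, 11.5 kcal/mol at ωB97M-V/def2-TZVP: this step's barrier moves by +2.7 kcal/mol between the two. Over 102 steps of the class, computed alike, that change has a median of +2.7 kcal/mol; its middle eight tenths run from +2.2 kcal/mol to +3.2 kcal/mol: this step lies inside that span. Add the class's median to a barrier at B3LYP-D3(BJ)/def2-SVP: in eight of ten or more of these steps the sum lay within 0.5 kcal/mol of the barrier at ωB97M-V/def2-TZVP; on a next step of the class allow for as much. For this step too the sum came within the allowance: 11.5 kcal/mol, 0.0 kcal/mol from its barrier at ωB97M-V/def2-TZVP.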